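Look at what sits on each reacting atom. The aldehyde `O[CH2:9][CH:7]=[O:4]` has its carbonyl at C7 and O4, and the neighbouring carbon C9 bears a hydroxyl group and the hydrogen H9. The alcohol `C[CH2:5][CH2:10][OH:3]` has its hydroxyl group at C10, made up of O3 and H3, and C5 next door joins C10 to a methyl group. The drawing for channel 1, `O[CH2:10][CH2:5][CH3:6]`, labels that methyl carbon C6, and one of its hydrogens is called H6 here. Both molecules are neutral, and each has one hydroxyl group besides whatever else it carries.

Two channels fork from this one pair. Channel 2 is drawn as `O[CH2:9][CH:7]=[O:4].C[CH2:5][CH2:10][OH:3]>>O/[CH:9]=[CH:7]\[OH:4].[O:3]=[CH2:10].C[CH3:5]`. Here C10-C5 breaks, C9-H9 breaks and O3-H3 breaks, while H9-C5 forms and O4-H3 forms. C9-C7 rises to a double bond, C7-O4 drops to a single bond and C10-O3 rises to a double bond. The reacting atoms form a ring of eight atoms at the transition state. Three molecules stand on the product side: `O/C=C\O`, `C=O` and `CC`.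

Channel 1 is drawn as `OC[CH:7]=[O:4].O[CH2:10][CH2:5][CH3:6]>>[CH2:6]=[CH2:5].OC[CH:7]([OH:4])[CH2:10]O`. Here C7-C10 forms and O4-H6 forms, while C10-C5 breaks and C6-H6 breaks. C5-C6 rises to a double bond and C7-O4 drops to a single bond. The reacting atoms form a ring of six atoms at the transition state. Two molecules stand on the product side: `C=C` and `OCC(O)CO`.

What would one expect from the drawings alone? The forecaster reasoned that a ring of six atoms would be a comfortable size for moving a hydrogen and a group. It thought that the carbon end of the carbonyl would receive the alkyl carbon and that the oxygen end would receive the hydrogen. The forecaster argued that a ring of eight atoms would be floppy. It reasoned that a hydride-like H9 would find no acceptor group to welcome it at a saturated carbon, though it was probably mistaken to take H9 as hydride-like, since an α hydrogen lost in an enolisation is proton-like. The forecaster judged that channel 2 would need the more extensive reorganisation and that its transition state should lie clearly higher. The forecaster expected that channel 1 would have the lower barrier and that the gap would be a clear one.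

The level is B3LYP-D3/TZVP in the gas phase and the energies are given in electronic energy, unless something else is named; a barrier is counted from the separate reactants, each as the data set optimised it on its own. The energies are the RGD1 data set's own, at B3LYP-D3/TZVP; the set assigned each saddle point to its reaction with a trained classifier and reports no path followed from any of them at a DFT level; bond orders and charges are ours, at B3LYP-D3(BJ)/def2-SVP on the data set's geometries. The blind forecast that channel 1 would have the lower barrier does not hold: the barrier in electronic energy at B3LYP-D3/TZVP in the gas phase (above the separate reactants, each as the data set optimised it on its own) on channel 1, 92.8 kcal/mol, is higher than that on channel 2, 76.1 kcal/mol. On the size of the gap: the blind forecast of 12.0 kcal/mol for the gap by which channel 1 would lie below the other, both barriers taken in electronic energy at B3LYP-D3/TZVP in the gas phase (above the separate reactants, each as the data set optimised it on its own), came out 28.7 kcal/mol too large.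

Now the two saddle points, bond by bond. The bond orders are of Wiberg's kind, in the IAO basis and the charges are IAO charges, at B3LYP-D3(BJ)/def2-SVP on the data set's geometries. In the ring of eight atoms, the calculation shows 1.40 Å for H9-C5 and 1.46 Å for O4-H3 and 1.51 Å for C9-H9 and 1.04 Å for O3-H3 and 2.10 Å for C10-C5 at the transition state of channel 2. Those five lengths belong to the five bonds that form or break in this channel. The ring of six atoms has four such bonds, and here the optimised structure has 2.22 Å for C7-C10 and 1.36 Å for O4-H6 and 2.44 Å for C10-C5 and 1.25 Å for C6-H6 at the transition state of channel 1.

And the two barriers, set side by side? Channel 2 has the lower barrier of the two channels told here, and the barrier in electronic energy at B3LYP-D3/TZVP in the gas phase (above the separate reactants, each as the data set optimised it on its own) of channel 2 lies 16.7 kcal/mol below that of channel 1.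

The product sides differ as well, with three molecules in one drawing and two in the other. In the calculation, the reaction energy in electronic energy at B3LYP-D3/TZVP in the gas phase (between the molecules of the two sides, each as the data set optimised it on its own) on channel 2, 27.4 kcal/mol, is higher than that on channel 1, 13.2 kcal/mol.

How far has each bond come at the saddle point? Among the bonds that break in channel 2, C9-H9 and C10-C5 are about equally far along at the transition state of channel 2, and at the transition state of channel 2, O3-H3 is less advanced than C9-H9. Set against the new bonds to hydrogen, C10-C5 is further along than O4-H3 at the transition state of channel 2, and at the transition state of channel 2, H9-C5 is further along than O3-H3. For channel 1 the bond to watch is C10-C5, the one that both channels break: C10-C5 is further along than O4-H6 at the transition state of channel 1, and at the transition state of channel 1, C6-H6 is less advanced than C10-C5. Across all these bonds, the transition state is central in both channels.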